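`C/[N+:7]([CH2-:5])=[CH:4]/C#N.COC[C:6]#[CH:8]>>COC[C:6]1=[CH:8][CH2:5][N:7](C)[C@@H:4]1C#N`

`C/[N+:7]([CH2-:5])=[CH:4]/C#N.N#C[C:6]#[CH:8]>>C[N:7]1[CH2:5][CH:8]=[C:6](C#N)[C@H:4]1C#N`

One class holds both reactions shown: taken from left to right as drawn, either one is a 1,3-dipolar cycloaddition of an azomethine ylide to an alkyne.

Both reactions have the same azomethine ylide on the left-hand side: N7 carries a positive charge, a methyl group and a double bond to C4, which bears a cyano group, and C5 is a methylene end with the negative charge. Its partner on that side is a terminal alkyne, with C6 triple-bonded to C8 and a hydrogen on C8. The one group changed sits on C6: a methoxymethyl group in the methoxymethyl member, a cyano group in the cyano member. On the right-hand side of each reaction stands a single uncharged molecule with a five-membered ring made up of C4, C6, C8, C5 and N7. The new bonds are C4-C6 and C5-C8, and they close this ring. C6-C8 drops to a double bond. N7 and C4 are joined by a single bond on the right-hand side, and the charges on N7 and C5 are gone. The changed group is thus bonded directly to an atom whose bonds change: on the left-hand side C6 is an alkyne carbon, and on the right-hand side it is the ring carbon next to C4.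

The level B3LYP-D3(BJ)/def2-SVP and electronic energy are common to the four reaction energies; the same structures, those optimised in the gas phase, are used in both media; lower means further towards the negative; at 1.0 kcal/mol or less apart, two reaction energies are too close to call; both reaction energies are defined alike: the difference between the separate, relaxed molecules of the two sides, with the left-hand side subtracted.

In the gas phase the reaction energy of the methoxymethyl member is -75.6 kcal/mol and that of the cyano member -72.5 kcal/mol: the methoxymethyl member is lower in reaction energy by 3.1 kcal/mol.

The methoxymethyl member's reaction energy in a conductor-like polarizable continuum model of acetonitrile amounts to -69.2 kcal/mol, the cyano member's to -68.3 kcal/mol; the two differ by 0.9 kcal/mol: too close to call.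

The difference, the cyano member's reaction energy less the methoxymethyl member's, is itself a reaction energy: that of a formal exchange, the cyano member's reaction run forwards and the methoxymethyl member's run backwards.

The shifts from the gas phase to the conductor-like model of acetonitrile are +6.4 kcal/mol (the methoxymethyl member) and +4.2 kcal/mol (the cyano member): the difference goes from +3.1 kcal/mol to +0.9 kcal/mol, a change of 2.2 kcal/mol.

For 545 pairs from 374 reactions of the class, the median shift of a reaction energy is 4.2 kcal/mol in size, the median change of a difference 0.8 kcal/mol; eight in ten differences change by 1.5 kcal/mol or less; of 468 pairs with a lower member in the gas phase, that member is still the lower in the conductor-like model of acetonitrile in 444, the other one in none, and the call is too close in 24; this pair is part of that count.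

If a further pair from the class is to be judged, estimate the difference in the conductor-like model of acetonitrile by the one in the gas phase; eight times out of ten the two lie within 1.5 kcal/mol; of the 468 ranked pairs the ranking survives in 444; one reaction energy alone shifts by 4.2 kcal/mol in the median, at least double the 0.8 kcal/mol of a difference; the 1.5 kcal/mol reflects how the differences scatter, not how accurate the continuum model is.

In this pair the difference changes by 2.2 kcal/mol, outside the rule's 1.5 kcal/mol; the methoxymethyl member lies lower in the gas phase, while in the conductor-like model of acetonitrile no lower member can be named.

How often such an estimate holds was counted on some computed cases of the class; for further cases it may hold less often.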